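Let us read the two drawings before anything else. The nitrile oxide `CC[C:7]#[N+:1][O-:9]` carries an ethyl group on C7, and beyond C7 come N1 and O9, with the formal charges on nitrogen and oxygen. The alkene partner `O=C/[CH:2]=[CH:3]/Cl` has the aldehyde group on C2 and the chlorine on C3. Going to `CC[C:7]1=[N:1][O:9][C@H:2](C=O)[C@H:3]1Cl`, two bonds form, C7-C3 and O9-C2. The product holds a ring of five atoms, in which the aldehyde and the chlorine stand on neighbouring carbons.

How high is the climb? The forecaster reasoned that aldehyde and chlorine pull electron density out of the alkene. It reasoned that the ethyl-bearing dipole is the richer partner, so that C7 should go to the carbon beta to the carbonyl, probably mistaking C7 for the nucleophilic end, which in a nitrile oxide is the oxygen. The forecaster thought that this pairing, and a dipole that should need little bending, would keep the barrier low. For the reaction energy it reasoned that sigma bonds replace pi bonds, and it expected the lost conjugation of the enal to cost something.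

We fix our convention: what follows is electronic energy at ωB97M-V/def2-TZVP on geometries from B3LYP-D3(BJ)/def2-SVP in the gas phase wherever nothing else is named, with each barrier counted from the separated molecules. For the saddle point, a ring of five reacting atoms with the aldehyde's carbonyl group s-cis to the reacting double bond, the calculation finds an 11.8 kcal/mol barrier in electronic energy above the separated molecules at ωB97M-V/def2-TZVP//B3LYP-D3(BJ)/def2-SVP in the gas phase. On that height, the blind forecast of 11.0 kcal/mol for the barrier in electronic energy above the separated molecules at ωB97M-V/def2-TZVP//B3LYP-D3(BJ)/def2-SVP in the gas phase came out 0.8 kcal/mol too low, which counts as a hit. Across the whole step we have a reaction energy in electronic energy between the separate, relaxed molecules of the two sides at ωB97M-V/def2-TZVP//B3LYP-D3(BJ)/def2-SVP in the gas phase that comes to -45.6 kcal/mol. The blind forecast of -44.0 kcal/mol for the reaction energy in electronic energy between the separate, relaxed molecules of the two sides at ωB97M-V/def2-TZVP//B3LYP-D3(BJ)/def2-SVP in the gas phase came out 1.6 kcal/mol too high, which counts as a hit.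

Now we walk through the kinds of energy for the same saddle point. With the vibrations at rest added, we write down a 12.8 kcal/mol barrier in electronic energy with zero-point energy above the separated molecules at ωB97M-V/def2-TZVP//B3LYP-D3(BJ)/def2-SVP in the gas phase. The enthalpy of activation is the gap in heat content between saddle point and starting point, thermal energy of motion included. Here it comes as a 12.1 kcal/mol barrier in enthalpy above the separated molecules at ωB97M-V/def2-TZVP//B3LYP-D3(BJ)/def2-SVP in the gas phase. The next column on our board is a 25.4 kcal/mol barrier in free energy (harmonic, 1 atm) above the separated molecules at ωB97M-V/def2-TZVP//B3LYP-D3(BJ)/def2-SVP in the gas phase. Treating the soft vibrations differently, we get a 26.0 kcal/mol barrier in free energy (low modes after Grimme, 1 atm) above the separated molecules at ωB97M-V/def2-TZVP//B3LYP-D3(BJ)/def2-SVP in the gas phase. Changing the standard state leaves us with a 23.5 kcal/mol barrier in free energy (harmonic, 1 M) above the separated molecules at ωB97M-V/def2-TZVP//B3LYP-D3(BJ)/def2-SVP in the gas phase.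

What remains is the starting point of the count. The two partners can meet in a complex, and from there the computed climb is a 16.2 kcal/mol barrier in electronic energy above the complex of the two partners at ωB97M-V/def2-TZVP//B3LYP-D3(BJ)/def2-SVP in the gas phase.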